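The groups at the reacting atoms can be read from the reaction as drawn: `CC(=O)[C:3]#[N+:8][O-:6].C[C:7]#[C:2]C(F)(F)F>>CC(=O)[c:3]1[n:8][o:6][c:7](C)[c:2]1C(F)(F)F`. The step drawn here, read from left to right, is a 1,3-dipolar cycloaddition of a nitrile oxide to an alkyne. In the nitrile oxide `CC(=O)[C:3]#[N+:8][O-:6]`, the chain of reacting atoms runs C3, N8, O6. C3 carries an acetyl group, so a ketone carbonyl stands directly next to the reacting carbon, and that carbonyl carbon in turn bears a methyl group. N8 is the central atom of the chain, with a formal positive charge, and carries no substituent. O6 is the terminal atom, with a formal negative charge, and is bonded only to N8. C3-N8 is drawn as a triple bond. In the alkyne `C[C:7]#[C:2]C(F)(F)F`, the reacting atoms are the two carbons of the triple bond C2-C7. The two ends bear different groups: C7 carries a methyl group, and C2 carries a trifluoromethyl group, whose carbon holds three fluorine atoms. Neither alkyne carbon bears hydrogen, and neither does C3.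

Two bonds form in the step: C3-C2, a new carbon-carbon bond, and O6-C7, a new carbon-oxygen bond. None is drawn as breaking, and every atom of both reactants stays in the product `CC(=O)[c:3]1[n:8][o:6][c:7](C)[c:2]1C(F)(F)F`. Each new bond joins one end of the three-atom chain to one end of the alkyne. The pairing drawn places C3 on the carbon with the trifluoromethyl group and O6 on the carbon with the methyl group; the opposite pairing, C3 to C7 and O6 to C2, is not the step drawn. The product has a five-membered ring, closed through C3, N8, O6, C7 and C2. In that ring the acetyl group on C3 and the trifluoromethyl group on C2 stand on neighbouring ring atoms, and the methyl group on C7 stands beside the ring oxygen O6. C3-N8 and C2-C7, triple bonds in the reactants, are drawn as ring bonds of the product, and N8-O6 is a ring bond there as well, with the formal charges on N8 and O6 gone. At the saddle point the reacting atoms form a ring of five atoms.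

Counted from the complex of the two partners, the energies are electronic, at B3LYP-D3(BJ)/def2-SVP in the gas phase; how far a bond has come is measured by the share made of its change in Wiberg bond order from end to end of the path. 16.4 kcal/mol up to the saddle point, -73.1 kcal/mol from end to end of the path. The saddle point has C3-C2 at 2.32 Å (bond order 0.25) and O6-C7 at 2.23 Å (bond order 0.21). 19%: so far, on the mean, the two forming bonds have come at the saddle point; over 118 steps of the class, computed alike, the median is 18%, and the middle eight tenths run from 16% to 20%: this step lies at the upper edge of that span, within a point of its end. These steps split at their median reaction energy, -76.2 kcal/mol: the more downhill half has its saddle points at a median of 17%, the other half at 19%: in this class the bonds have come less far at the saddle points of the more downhill steps; this step is of the less downhill half. Its class beside two others computed alike, in the order of their median reaction energies; each gives that median and the median of how far the bonds have come at the saddle points: this step's own class, 118 steps: -76.2 kcal/mol, 18%; 657 steps of the kind a 1,3-dipolar cycloaddition of a diazo compound to an alkene: -23.3 kcal/mol, 34%; 210 steps of the kind a Diels-Alder reaction of an azine with an alkene: -7.0 kcal/mol, 42%. Within 2 points of the median of this step's class: there lie eight of ten or more of its steps, and so much a next step of the class has to allow for; less far the more downhill that next step is. At the more reliable ωB97M-V/def2-TZVP the median reaction energy for the 1,3-dipolar cycloaddition of a diazo compound to an alkene would be about -31 kcal/mol in place of -23.3 kcal/mol. At ωB97M-V/def2-TZVP the median reaction energy for the Diels-Alder reaction of an azine with an alkene would be about -13 kcal/mol in place of -7.0 kcal/mol.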